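The ring in which the bonds change is the one on the left of this reaction: `C[C@H:8]1[C:6](=O)[O:2][C@@H:5]1N>>C/[CH:8]=[CH:5]/N.O=[C:6]=[O:2]`. The bonds that change in this step: a carbon-carbon bond breaks, a carbon-oxygen bond breaks, a carbon-carbon single bond becomes a double bond and a carbon-oxygen single bond becomes a double bond; the members of its class, steps that start from one molecule, drawn from two public data sets and recomputed here, share this pattern. Membership goes by the changing bonds and by which of them share an atom, not by what else the molecule bears; the largest member has 9 non-hydrogen atoms.

The starting molecule is a four-membered lactone. Its ring runs C8, C6, O2, C5 and closes back on C8: three carbons and one oxygen. C6 is the carbonyl carbon of the lactone; it carries a double-bonded oxygen outside the ring and a single bond to the ring oxygen O2. O2 links C6 to C5. C8 bears a methyl group and one hydrogen, C5 bears an amino group and one hydrogen, and both are drawn as stereocentres. C5 thus holds a nitrogen and an oxygen on the same carbon. The step starts from this one molecule and ends in two. C8-C6 breaks and C5-O2 breaks, on opposite sides of the ring. C5-C8 rises to a double bond, and C6-O2 rises to a double bond. At the saddle point the reacting atoms C8, C6, O2 and C5 form a ring of four atoms. New in the products is the C5-C8 double bond of an enamine, drawn trans, with the methyl group on C8 and the amino group on C5 on opposite sides of it; C6 and O2 end up in carbon dioxide, where C6 bears two double-bonded oxygens.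

Both barriers count from the minimum at the reactant end of the path, at B3LYP-D3(BJ)/def2-SVP, with geometries and harmonic frequencies of that level, as an ideal gas at 298.15 K and 1 atm; in this class one molecule passes through the saddle point. From electronic to Gibbs free energy a barrier adds three changes: zero-point energy, thermal enthalpy, and entropy times minus the temperature. In electronic energy the barrier is 17.9 kcal/mol, in free energy 15.8 kcal/mol: this step's correction comes to -2.1 kcal/mol. -0.5 kcal/mol is the entropy term by itself: translation and nearly all rotation of the single molecule carry through to the saddle point unchanged. Counted over 90 of the class's steps, the correction has a median of -3.5 kcal/mol; the middle four fifths reach from -4.6 kcal/mol to -2.7 kcal/mol; the step told here lies over that range. To estimate a further step of this class, take 3.5 kcal/mol off its electronic barrier and expect to be within 1.1 kcal/mol, as for at least four in five counted steps. 17.9 kcal/mol less 3.5 kcal/mol leaves 14.4 kcal/mol; computed: 15.8 kcal/mol; the gap, 1.4 kcal/mol, lies outside the margin.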